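On seeing `FC(F)(F)O/[CH:9]=[CH:8]/[CH2:4][O:2][CH:6]=[CH2:3]` the forecaster thought of a shift around six atoms that would take place in a single step. The drawn structures set the frame. The vinyl ether piece runs C3, C6, O2. The allyl piece runs C4, C8, C9. The two are joined through O2-C4. On the way to `FC(F)(F)O[C@@H:9]([CH2:3][CH:6]=[O:2])[CH:8]=[CH2:4]` the bond C3-C9 forms and the bond O2-C4 breaks. C6-O2 rises to a double bond, which gives the aldehyde, and C4-C8 rises to a double bond, which gives the new terminal alkene. C3-C6 drops to a single bond, and C8-C9 drops to a single bond. The reacting atoms form a ring of six atoms at the transition state, in a chair.

The one substituent on this frame is the trifluoromethoxy group, and it stands on C9, the carbon that receives the new carbon-carbon bond. The forecaster reasoned that the lone pair of its oxygen could feed only weakly into the allyl piece, since the trifluoromethyl group would drain that ability. It therefore expected the substituent to disturb the rearrangement only slightly. The forecaster thought that the barrier should lie close to that of the parent without the substituent, perhaps somewhat under it. It reasoned further that the alkoxy group would support positive or radical character on the allyl piece and would resist an early change of shape at C9. From this the forecaster inferred that the new carbon-carbon contact would stay long at the saddle point, and that the carbon-oxygen bond would be clearly stretched but still the tighter of the two contacts. As to where the saddle point sits between the two ends, the forecaster expected it to be central, as it thought usual for cyclic rearrangements of this type.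

Now to the optimised structures, geometry to begin with. The new bond is the natural place to start, and the saddle point shows C3-C9 measuring 2.33 Å at the transition state; its end value is C3-C9 measuring 1.53 Å at the product end of the path. On that distance, the blind forecast of 2.35 Å for C3-C9 at the transition state is 0.02 Å longer than the calculated value and counts as a hit. The bond that has to go starts with O2-C4 measuring 1.42 Å at the reactant end of the path, and the calculation finds O2-C4 measuring 1.96 Å at the transition state. The forecast of 1.95 Å for O2-C4 is 0.01 Å shorter than the calculated value and counts as a hit.

Lengths say where the atoms are; how much bonding is left or already there is a separate question. A word on terms: by bond order is meant the Wiberg bond order in the IAO basis, by charge the IAO charge, at B3LYP-D3(BJ)/def2-SVP. At the saddle point the calculation gives a bond order of 0.32 for C3-C9 at the transition state and a bond order of 0.40 for O2-C4. Counted as progress, C3-C9 has made 32% of its change in bond order, and O2-C4 has made 58% of its change in bond order. The four bonds of the frame that only change their order stand at a bond order of 1.42 for C6-O2, a bond order of 1.43 for C4-C8 and a bond order of 1.50 for C3-C6, and the ring is completed by a bond order of 1.45 for C8-C9. For the pair of bonds made and unmade, the two forming and breaking bonds have made 45% of their change in bond order on average. Regarding the place of the saddle point along the way, the blind forecast that the transition state would be central holds: the transition state is central.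

What remains is the question a chemist planning the reaction asks soonest: how high is the climb? The convention comes in front of the number: energies are given in electronic energy at ωB97M-V/def2-TZVP//B3LYP-D3(BJ)/def2-SVP in the gas phase, unless something else is named, and a barrier is counted from the reactant at its lowest located minimum. The product side lies at a -18.2 kcal/mol reaction energy in electronic energy between the separate, relaxed molecules of the two sides at ωB97M-V/def2-TZVP//B3LYP-D3(BJ)/def2-SVP in the gas phase. The climb itself comes out as a 34.3 kcal/mol barrier in electronic energy above the reactant at its lowest located minimum at ωB97M-V/def2-TZVP//B3LYP-D3(BJ)/def2-SVP in the gas phase. Here the blind forecast of 27.0 kcal/mol for the barrier in electronic energy above the reactant at its lowest located minimum at ωB97M-V/def2-TZVP//B3LYP-D3(BJ)/def2-SVP in the gas phase lies 7.3 kcal/mol under the calculated value.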